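Here is today's step, and I want you to read it before anything else: `C[S@@+:1]([CH2-:5])[CH2:4][CH3:6]>>C[S:1][CH3:5].[CH2:4]=[CH2:6]`. The forecaster thought at once that C5 would act as an internal base and pull H6 off C6. Now read the drawing with me. C5 carries the formal minus charge and is bonded to S1, which carries the formal plus charge. A methyl group also sits on S1, and so does C4, which is joined to C6. On the right you have a neutral sulfide and an alkene. What has to change? H6-C5 forms, H6-C6 breaks and C4-S1 breaks. The step drawn here, read from left to right, is an alpha',beta elimination of a free sulfonium ylide over five centres, the ylide carbon taking the beta hydrogen, giving an alkene and a sulfide.

What would you write down for this step if all you had were these structures? The forecaster reasoned that the ylide would start high in energy and that the cyclic syn arrangement would keep the barrier in check. It thought the entropy of forming two fragments would give little help yet at the saddle. What about the lengths? The forecaster judged the ylide carbon to be an extremely strong base. It expected the hydrogen to stand well across from C6 on its way to C5 at the saddle. The forecaster reasoned that C4-S1 would be clearly stretched there and would still be some way from separation. It concluded that the transition state would stand in the middle of the path and would look like neither side.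

Now let the calculation speak, and begin with the hydrogen. In the finished sulfide the calculation has an H6-C5 distance of 1.10 Å at the product end of the path; keep that value in mind as your ruler. Next go to the saddle point. There the optimised structure has an H6-C5 distance of 1.67 Å at the transition state. The forecast of 1.45 Å for H6-C5 is 0.22 Å shorter than the calculated value. And the bond that H6 is leaving? Here you go from an H6-C6 distance of 1.10 Å at the reactant end of the path to an H6-C6 distance of 1.24 Å at the transition state. Set the two hydrogen distances side by side: H6-C5 at the transition state, 1.67 Å, is longer than H6-C6, 1.24 Å.

Now the bond to sulfur. In this bond you go from a C4-S1 distance of 1.91 Å at the reactant end of the path to a C4-S1 distance of 2.34 Å at the transition state. The forecast of 2.25 Å for C4-S1 is 0.09 Å shorter than the calculated value and counts as a hit.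

How high is the pass you have just walked over? One convention comes before the answer. Unless something else is named, an energy here is a free energy (low modes after Grimme, 1 M) at ωB97M-V/def2-TZVP on geometries from B3LYP-D3(BJ)/def2-SVP in the gas phase, and a barrier is counted from the reactant at its lowest located minimum. With that in hand, the climb comes out as a barrier of 17.5 kcal/mol in free energy (low modes after Grimme, 1 M) above the reactant at its lowest located minimum at ωB97M-V/def2-TZVP//B3LYP-D3(BJ)/def2-SVP in the gas phase. The blind forecast of 22.0 kcal/mol for the barrier in free energy (low modes after Grimme, 1 M) above the reactant at its lowest located minimum at ωB97M-V/def2-TZVP//B3LYP-D3(BJ)/def2-SVP in the gas phase lies 4.5 kcal/mol over the calculated value. And the other side of the pass? The step ends with a -36.4 kcal/mol reaction energy in free energy (low modes after Grimme, 1 M) between the separate, relaxed molecules of the two sides at ωB97M-V/def2-TZVP//B3LYP-D3(BJ)/def2-SVP in the gas phase.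

Back to the saddle point, this time with the electrons in view. The bond orders are of Wiberg's kind, in the IAO basis and the charges are IAO charges, at B3LYP-D3(BJ)/def2-SVP. What do the two hydrogen contacts carry? You find an H6-C5 bond order of 0.29 at the transition state and an H6-C6 bond order of 0.66. The bond order of C4-S1 at the transition state, 0.43, is smaller than that of H6-C6, 0.66. Between the two carbons of the coming alkene stands a C6-C4 bond order of 1.28 at the transition state. The atoms H6, C6, C4 and S1 make an angle H6-C6-C4-S1 of -2° at the transition state.

Where does the charge go? Take the sulfur: the calculation pairs S1 with a charge of 0.73 e at the reactant end of the path with S1 with a charge of 0.47 e at the transition state. The ylide carbon shows C5 with a charge of -0.82 e at the reactant end of the path and C5 with a charge of -0.63 e at the transition state.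

How do the bonds move along the path? Along the path the bonds change in one stage, and along the path H6-C6 and H6-C5 change together. The saddle point has a synchronicity of 0.87 at the transition state.

Finally, how far has each bond come? H6-C5 has made 30% of its change in bond order at the transition state, and H6-C6 has made 30% of its change in bond order. H6-C6 and H6-C5 are about equally far along at the transition state. C4-S1 has made 44% of its change in bond order at the transition state. On average the three forming and breaking bonds stand at 35% of their change in bond order. The blind forecast that the transition state would be central does not hold: the transition state is early.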